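In the reactant `C[C:7](=[CH2:1])[CH2:9][O:5][C:4](C)=[S:3]`, C4 carries a methyl group, a double bond to S3 and a single bond to O5, and O5 is joined to the methylene carbon C9. C9 stands on C7, which bears a second methyl group and a double bond to the terminal methylene carbon C1. The product is `C[C:7]([CH2:1][S:3][C:4](C)=[O:5])=[CH2:9]`. As drawn, from left to right, this step is a [3,3] rearrangement of an O-allylic thiono compound to the S-allylic thiolo compound, drawn as one step. S3-C1 forms and O5-C9 breaks. C4-O5 rises to a double bond and S3-C4 drops to a single bond. In the carbon chain, C7-C1 drops to a single bond and C9-C7 rises to a double bond. The new bond at sulfur stands on C1 and the broken bond at oxygen stood on C9: these two carbons are the opposite ends of the three-carbon unit around C7. All barriers rest on electronic energies from B3LYP-D3(BJ)/def2-SVP; the zero of every barrier is the reactant at its lowest located minimum; nothing was optimised in a solvent model: the gas-phase geometries are kept, and the energy in such a model is computed on them as they are. This step's barrier stands at 29.1 kcal/mol in the gas phase and at 28.1 kcal/mol in a conductor-like polarizable continuum model of acetonitrile; that makes a shift of -1.0 kcal/mol. Among the steps counted for the class, 367 in all, a median shift of -1.6 kcal/mol is found, and a span of -2.5 kcal/mol to -0.5 kcal/mol for eight of ten; this step belongs to those counted and lies within that span. Turning to a further step of this class, take 1.6 kcal/mol off the value in the gas phase, and the result estimates that step's barrier in the conductor-like model of acetonitrile; that estimate has a margin of 1.1 kcal/mol, the span's greatest distance from the median; the margin is on the shift alone, not on how true the continuum model is; the margin of this class is larger than half of its median shift (1.1 kcal/mol against 1.6 kcal/mol): in eight of ten counted steps the barrier shifts the same way, by -2.5 kcal/mol at one end and -0.5 kcal/mol at the other. On the present step 29.1 kcal/mol less 1.6 kcal/mol comes out at 27.5 kcal/mol; the barrier computed in the conductor-like model of acetonitrile is 28.1 kcal/mol; the two lie 0.6 kcal/mol apart, inside the margin; the barrier in the gas phase, left as it is, lies 1.0 kcal/mol from the value computed in the conductor-like model of acetonitrile.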